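`COc1ccc([C:7]2=[CH:5][CH2:9][O:1][C:2](=O)[C@H:6]2C)cc1>>COc1ccc(/[C:7]([CH:5]=[CH2:9])=[CH:6]\C)cc1.O=[C:2]=[O:1]`

`C[C@H:6]1[C:2](=O)[O:1][CH2:9][CH:5]=[C:7]1F>>C/[CH:6]=[C:7](\F)[CH:5]=[CH2:9].O=[C:2]=[O:1]`

The two reactions drawn here belong to one class: read from left to right, each is a retro-hetero-Diels-Alder loss of carbon dioxide from a 3,6-dihydro-2-pyranone to a diene.

The single change in constitution between the two structures is the group on C7: the 4-methoxyphenyl member carries a para-methoxy-substituted benzene ring there, bonded through one ring carbon, and the fluoro member carries a fluorine atom. The rest of the two starting materials is drawn alike, except that the spatial arrangement at C6 is mirrored, which does not affect the barriers. Each is a six-membered lactone. Walking round the ring from the carbonyl carbon C2, you pass C6, which bears a methyl group and one hydrogen, then C7, then C5, then the methylene carbon C9, then the ring oxygen O1, which closes back on C2. C7 and C5 share the ring's one carbon-carbon double bond.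

In both reactions two ring bonds break: C6-C2 and C9-O1. No new bond joins atoms that were apart in the reactant; the ring opens into two fragments. The other changes lie between atoms already joined. C6-C7 rises to a double bond, C5-C9 rises to a double bond, and C7-C5 drops to a single bond. O1-C2 gains double-bond character.

The changed group sits on neither breaking bond: its carbon, C7, stands next to C6, one end of C6-C2. The products are carbon dioxide, built from C2, O1 and the carbonyl oxygen, and an open-chain diene whose four chain carbons run C6, C7, C5, C9, with the methyl group on C6 and the changed group on C7.

Each structure is the one optimised at B3LYP-D3(BJ)/def2-SVP, whatever the level of its energy; electronic energy and the gas phase hold for every barrier here; the two barriers have one kind of zero: the reactant at its lowest located minimum; no lower barrier is named where the two lie within 1.0 kcal/mol.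

At B3LYP/def2-SVP the calculation gives 38.1 kcal/mol for the 4-methoxyphenyl member and 36.3 kcal/mol for the fluoro member: the two lie 1.8 kcal/mol apart, and the fluoro member has the lower barrier.

The barriers at B3LYP-D3(BJ)/def2-SVP are 36.6 kcal/mol for the 4-methoxyphenyl member and 35.6 kcal/mol for the fluoro member, a gap of 1.0 kcal/mol: too close to call.

The change from B3LYP/def2-SVP to B3LYP-D3(BJ)/def2-SVP moves the 4-methoxyphenyl member's barrier by -1.5 kcal/mol and the fluoro member's by -0.7 kcal/mol; the fluoro member's barrier less the 4-methoxyphenyl member's makes a gap of -1.8 kcal/mol before the change and of -1.0 kcal/mol after, a move of 0.8 kcal/mol.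

Across 387 counted pairs of 306 reactions in this class, the sizes of the moves have these medians: 0.9 kcal/mol for a barrier, 0.4 kcal/mol for a gap; for eight of ten gaps the move is 1.0 kcal/mol or less; among the 253 pairs with a called gap at B3LYP/def2-SVP the order is the same at B3LYP-D3(BJ)/def2-SVP for 236, the other way round for none and too close to call for 17; this pair is among those counted.

Turning to a further pair of the class, carry the gap over from B3LYP/def2-SVP to B3LYP-D3(BJ)/def2-SVP unchanged and allow 1.0 kcal/mol, which covers eight cases of ten; the barriers themselves move at least twice as far: 0.9 kcal/mol in the median against 0.4 kcal/mol; these numbers are on the change of level alone, not on how true either level is.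

This pair's own move of the gap, 0.8 kcal/mol, lies within the 1.0 kcal/mol of eight in ten; the pair's order, called at B3LYP/def2-SVP, comes too close to call at B3LYP-D3(BJ)/def2-SVP.

How often such an estimate holds was counted on some computed cases of the class; for further cases it may hold less often.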